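The groups that flank the reacting atoms can be read from the reaction as drawn: `c1ccc([C@H:8]2[C:5](c3ncco3)=[CH:7][CH2:1][N:2]=[N:3]2)cc1>>c1ccc(/[CH:8]=[C:5](\c2ncco2)[CH:7]=[CH2:1])cc1.[N:3]#[N:2]`. The step drawn here, read from left to right, is a retro-Diels-Alder loss of dinitrogen from a 3,6-dihydropyridazine to a diene. The reactant `[CH:7]1=[C:5](c2ncco2)[C@H:8](c2ccccc2)[N:3]=[N:2][CH2:1]1` is a six-membered ring that runs C8, C5, C7, C1, N2, N3, with N3 bonded back to C8. C8 is a stereocentre and carries a phenyl group and one hydrogen. C5, next to it, carries no hydrogen; its substituent is an oxazole ring, attached through the carbon that lies between the oxazole nitrogen and the oxazole oxygen. C5 and C7 share the ring's carbon-carbon double bond, and C7 carries one hydrogen. C1 is a methylene carbon bonded to N2, and N2 and N3 share the ring's nitrogen-nitrogen double bond. Two bonds break, C8-N3 and C1-N2, and both ring nitrogens leave as dinitrogen, `[N:3]#[N:2]`. N2-N3 rises to a triple bond. C8-C5 rises to a double bond, C7-C1 rises to a double bond, and C5-C7 drops to a single bond. The open diene `[CH2:1]=[CH:7]/[C:5](=[CH:8]/c1ccccc1)c1ncco1` has a methylene end at C1, and its C8-C5 double bond is drawn with a defined configuration in place of the stereocentre at C8. A barrier is counted from the reactant at its lowest located minimum; barriers are told in electronic energy, at B3LYP-D3(BJ)/def2-SVP; every structure stays as optimised in the gas phase; a solvent model changes the energy alone. For this step the calculation gives a barrier of 10.5 kcal/mol in the gas phase and of 10.4 kcal/mol in a conductor-like polarizable continuum model of acetonitrile: the change of medium shifts the barrier by -0.1 kcal/mol. Looking at all 345 counted steps of this class, the same change of medium shifts the barrier by +1.9 kcal/mol in the median, and by +0.8 kcal/mol to +2.3 kcal/mol in eight of ten; this step, itself counted, lies below that span. Turning to a further step of this class, the barrier in the conductor-like model of acetonitrile is estimated as the one in the gas phase plus 1.9 kcal/mol, in most cases within 1.1 kcal/mol, the farthest that the span runs from its median; the margin speaks of the shift alone and leaves open whether the continuum model is right; with 1.1 kcal/mol of margin on 1.9 kcal/mol, eight cases of ten share the sign of the shift, while its size runs from +0.8 kcal/mol to +2.3 kcal/mol. For the step at hand, 10.5 kcal/mol plus 1.9 kcal/mol gives 12.4 kcal/mol; the calculation in the conductor-like model of acetonitrile gives 10.4 kcal/mol, so that 2.0 kcal/mol lies between the two, outside the margin; had nothing been added, only 0.1 kcal/mol would lie between the two: this step is served better without the rule.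

How often such an estimate holds was counted on some computed cases of the class; for further cases it may hold less often.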